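`[BH3-:1][NH3+:7].C[C:6](C)=[N:9]c1cccnc1`

Two methyl groups sit on C6 of the imine `C[C:6](C)=[N:9]c1cccnc1`, and a pyridine ring sits on N9, joined through a ring carbon with one further ring carbon between it and the ring nitrogen. In the amine borane `[BH3-:1][NH3+:7]`, N7 carries three hydrogens, H7 among them, with a formal positive charge, and B1 carries three hydrogens, H1 among them, with a formal negative charge. The product side holds `[BH2:1][NH2:7]` and `C[CH:6](C)[NH:9]c1cccnc1`. As drawn, from left to right, this step is a transfer of two hydrogens from an amine borane to an imine. H7 passes from N7 to N9: H7-N7 breaks and H7-N9 forms. H1 passes from B1 to C6: B1-H1 breaks and H1-C6 forms. C6-N9 drops to a single bond. On the product side, C6 has four single bonds, to the former H1, N9 and the two methyl carbons. N9 has three, to the former H7, C6 and the ring carbon. The other product has two hydrogens on B1 and two on N7, and both of these atoms are drawn neutral. Only the level of the energy changes: the geometries are those of B3LYP-D3(BJ)/def2-SVP; the energies are electronic, in the gas phase; by reaction energy is meant the difference between the separate, relaxed molecules of the two sides. This step's reaction energy is -29.7 kcal/mol at M06-2X/def2-TZVP and -28.2 kcal/mol at ωB97M-V/def2-TZVP: the reaction energy shifts by +1.5 kcal/mol. Over 127 counted steps of this class, the shift has its median at +1.2 kcal/mol; +0.8 kcal/mol to +1.6 kcal/mol holds eight of ten; this step is among those counted and lies inside that span. For a further step of this class, add 1.2 kcal/mol to its reaction energy at M06-2X/def2-TZVP to estimate the one at ωB97M-V/def2-TZVP, with a margin of 0.4 kcal/mol, as far as that span reaches from the median; such a margin covers the move from one level to the other and says nothing of the error left at the second. Worked on this step, -29.7 kcal/mol plus 1.2 kcal/mol makes -28.5 kcal/mol; at ωB97M-V/def2-TZVP the calculation gives -28.2 kcal/mol; the difference, 0.3 kcal/mol, is inside the margin.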